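The groups at the reacting atoms can be read straight from the reaction as drawn, `[CH2:4]=[S+:5][O-:3].O=C(C1CC1)[CH:7]=[CH2:1]>>O=C(C1CC1)[C@H:7]1[CH2:4][S:5][O:3][CH2:1]1`. On the left stands `[CH2:4]=[S+:5][O-:3]`, whose heavy-atom skeleton consists of three labelled atoms: C4, a methylene end with two hydrogens, is double-bonded to S5, and S5 is single-bonded to O3. S5 carries the formal positive charge and O3 the formal negative charge, and the two hydrogens on C4 are the sole substituents of this chain. The partner, `O=C(C1CC1)[CH:7]=[CH2:1]`, has its double bond between C7 and C1. C1 is a methylene end with two hydrogens. C7 carries one hydrogen and a carbonyl carbon. That carbonyl carbon in turn bears a cyclopropyl group, a ring of three carbons. Of the reacting atoms, C7 alone bears a substituent other than hydrogen, and the cyclopropyl group stands one atom removed from it.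

As drawn, from left to right, this step is a 1,3-dipolar cycloaddition of a sulfine (a thiocarbonyl oxide) to an alkene.

Two bonds form. C4-C7 joins the methylene end of the sulfine to the substituted carbon of the alkene, and O3-C1 joins the oxygen of the sulfine to the methylene end of the alkene. C4-S5 drops to a single bond, and C7-C1 drops to a single bond. S5-O3 is drawn as a single bond on both sides of the arrow, and the formal charges on S5 and O3 are gone in the product, `O=C(C1CC1)[C@H:7]1[CH2:4][S:5][O:3][CH2:1]1`. The product is one ring, running from C7 through C4, S5, O3 and C1 back to C7. The carbonyl group with its cyclopropyl ring stays on C7, and none of its bonds changes as drawn. In the drawn product C7 is a stereocentre, bonded to a hydrogen, the carbonyl carbon, C4 and C1, while C4 and C1 are methylene groups within the ring.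

At the saddle point the reacting atoms C4, S5, O3, C1 and C7 form a ring of five atoms, and the transition state is the exo one, with the carbonyl group s-trans to the C7-C1 double bond. The drawing fixes which atoms become joined; distances and energies belong to the calculation. How far have C4-C7 and O3-C1 come at that saddle point, and where does that place this step within its class? The calculation followed the path from the saddle point down to both ends.

A bond's progress is the share made of its change in Wiberg bond order from end to end of the path; the energies, electronic, in the gas phase, at B3LYP-D3(BJ)/def2-SVP, count from the complex of the two partners. 16.5 kcal/mol is the barrier, -35.6 kcal/mol the reaction energy. The saddle point in numbers: C4-C7 2.30 Å (bond order 0.34) and O3-C1 2.05 Å (bond order 0.38). There the two forming bonds have come 37% of their way on the mean; in its class, 299 steps computed alike, the median is 37% and eight of ten lie between 33% and 39%: this step lies inside that span. Halved at the median of their reaction energies, -30.6 kcal/mol, these steps show a median of 36% at the saddle points of the more downhill half and of 38% in the other half: in this class the bonds have come less far at the saddle points of the more downhill steps; this step is of the more downhill half. From class to class: of the 87 classes computed alike, the third whose median reaction energies are the most downhill (-107.9 kcal/mol to -31.5 kcal/mol) has its classes' saddle points at a median of 27%, the middle third 39%, the third at the uphill end (-9.5 kcal/mol to +39.7 kcal/mol) 51%; this step's class, at -30.6 kcal/mol, is of the middle third; for related steps textbooks know this direction, the more downhill the earlier the saddle point, as the Hammond postulate. A basis as small as def2-SVP describes oxidised sulfur poorly. On the same geometries the more reliable ωB97M-V/def2-TZVP gives this step a barrier of 23.6 kcal/mol and a reaction energy of -30.2 kcal/mol. At ωB97M-V/def2-TZVP the median reaction energy for this step's class would be about -27 kcal/mol in place of -30.6 kcal/mol.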